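I begin with what the forecaster had in front of it. It could see the two structures and the bonds that change. It could see no number of the calculation. I write the reaction down as drawn: `c1(C=C(C#N)C#N)c[n:5]n(C)c(=O)c1.[CH2:3]([Br:1])c1ccc(F)cc1>>O=c1n(C)[n+:5](cc(C=C(C#N)C#N)c1)[CH2:3]c1ccc(cc1)F.[Br-:1]`. The drawing shows a displacement of halide from an alkyl halide by a pyridine-type nitrogen.

I read the structures. The substrate has a six-membered ring with two adjacent nitrogens. One of them carries a methyl group. The other is N5, and it bears no substituent in the substrate. The ring also holds a carbonyl group, and a ring carbon carries a vinyl group with two cyano groups. The fluorobenzyl bromide has C3 between its ring and Br1. In the product, N5 carries a positive charge and the fluorobenzyl group. Bromide stands beside it as an anion. N5-C3 forms and C3-Br1 breaks.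

Now the forecaster's reasoning. The forecaster pictured N5 attacking C3 from behind. It reasoned that two neutral partners becoming a cation and an anion would separate charge. It assumed that only the attraction within the ion pair would offset this separation. The forecaster judged N5 a poor nucleophile. It reasoned that the neighbouring ring nitrogen, the carbonyl group and the dicyanovinyl group would lower the energy of the lone pair. It expected the same features to make the cation unfavourable and to raise the barrier. The forecaster thought the aryl ring would help somewhat at the flattened benzylic carbon. Bromide should be a good leaving group. The forecaster pictured a late, loose transition state. It expected C3-Br1 to be greatly stretched. It expected N5-C3 to be fairly advanced. It guessed a value for the barrier and for each of these two lengths.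

I turn to the calculation. Energies and structures come from a neural network potential named OrbMol v2. I need an energy now: barriers start from the two partners' complex, as gas-phase electronic energy, unless said otherwise. The step has a barrier that comes to 46.7 kcal/mol. The blind guess of 31.0 kcal/mol for the barrier turned out 15.7 kcal/mol too low. The barrier is that of one starting conformer.

Next I look at the bonds. GFN2-xTB gave the Wiberg bond orders and the charges. I read N5-C3 with a bond order of 0.53 at the transition state and C3-Br1 with a bond order of 0.23.

Now the lengths, and I take the breaking bond next. I begin with C3-Br1 measuring 1.96 Å at the path's reactant end. Beside it stands a C3-Br1 distance of 2.73 Å in the transition structure. The guess of 2.55 Å for C3-Br1 turned out 0.18 Å too short.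

Now N5-C3. The computation finds an N5-C3 length of 1.50 Å at the end of the path. Beside it I set an N5-C3 distance of 1.83 Å at the saddle point. The guess of 2.00 Å for N5-C3 lay 0.17 Å too long. The potential was trained to match ωB97M-V/def2-TZVPD.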